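A: Begin with what the forecaster could see. It had the two drawn structures, `C/[C:1]([N:4]=[O:8])=[N:9]\N` and `Cc1non1N`, the bonds that change, and the questions put to it. No energy, no length and no bond order from the calculation was in its hands.

B: And the structures themselves, what do they show?

A: C1 carries a methyl group, the nitroso group through N4 and O8, and the imine nitrogen N9, which in turn bears an amino group. In the product N9-O8 forms, so a ring of four atoms closes: C1, N4, O8 and N9.

B: How did the forecaster get from there to a barrier?

A: The forecaster reasoned that closing so small a ring from an open chain would be costly. It thought that the lone pairs of three ring heteroatoms would be pressed close to each other. The forecaster judged the new nitrogen-oxygen single bond to be weak, so the product was expected to lie above the reactant. The forecaster thought that the amino group on N9 would make that nitrogen a better nucleophile, but it reasoned that this would soften the closure only slightly. The methyl group was thought to be a spectator.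

B: And the look of the transition state?

A: The forecaster argued that a product of high energy should pull the transition state toward itself. It pictured a ring already largely made, and the new bond was expected to be stretched only somewhat beyond its final length.

B: Then to the calculation. What does the geometry of the saddle point look like?

A: The reacting atoms form the ring of four atoms, and the motion across the top has a single imaginary frequency of 290i cm-1. The optimised structure has N9-O8 measuring 1.97 Å at the transition state. On that distance, the forecast of 1.85 Å for N9-O8 is 0.12 Å shorter than the calculated value and counts as a hit.

B: Where does the bond end up?

A: The closed ring shows N9-O8 measuring 1.51 Å at the product end of the path.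

B: How far has the bonding come at the top? Say what your bond orders mean.

A: For what follows, charges are IAO charges and bond orders are Wiberg bond orders in the IAO basis, at B3LYP-D3(BJ)/def2-SVP. The new contact carries a bond order of 0.49 for N9-O8 at the transition state, and N9-O8 stands at 53% of its change in bond order.

B: And the three bonds of the old chain?

A: Around the ring one finds a bond order of 1.10 for C1-N9, a bond order of 1.61 for C1-N4 and a bond order of 1.26 for N4-O8.

B: Does the path pause anywhere between the two ends?

A: Along the way, the path has a single stage.

B: So where on the path does the saddle point stand?

A: The blind forecast that the transition state would be late does not hold: the transition state is central.

B: What about the charges on the two atoms that join?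

A: The nitrogen goes from -0.11 e on N9 at the reactant end of the path to -0.07 e on N9 at the transition state. The oxygen goes from -0.26 e on O8 at the reactant end of the path to -0.31 e on O8 at the transition state.

B: Now the energies. State the convention.

A: Throughout, the level is ωB97M-V/def2-TZVP//B3LYP-D3(BJ)/def2-SVP in the gas phase and the energies are given in electronic energy, unless something else is named; a barrier is counted from the minimum at the reactant end of the path. The closure comes with a reaction energy of 17.7 kcal/mol in electronic energy between the minima at the two ends of the path at ωB97M-V/def2-TZVP//B3LYP-D3(BJ)/def2-SVP in the gas phase.

B: And the height of the climb?

A: The calculation finds a 33.0 kcal/mol barrier in electronic energy above the minimum at the reactant end of the path at ωB97M-V/def2-TZVP//B3LYP-D3(BJ)/def2-SVP in the gas phase.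

B: Set against that number?

A: The blind forecast of 38.0 kcal/mol for the barrier in electronic energy above the minimum at the reactant end of the path at ωB97M-V/def2-TZVP//B3LYP-D3(BJ)/def2-SVP in the gas phase lies 5.0 kcal/mol over the calculated value.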